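Read the groups off the drawing before anything else: `[CH:5]#[N+:7][O-:1].O=C(C1CC1)[CH:4]=[CH2:2]>>O=C(C1CC1)[C@@H:4]1[O:1][N:7]=[CH:5][CH2:2]1`.

As drawn, from left to right, this step is a 1,3-dipolar cycloaddition of a nitrile oxide to an alkene.

What does the nitrile oxide carry at its reacting atoms? Its three heavy atoms form a chain, C5, N7, O1. C5 bears one hydrogen and is joined to N7 by a triple bond. N7 carries the formal positive charge, and O1, at the end of the chain, carries the formal negative charge. Beyond that one hydrogen, the molecule has no substituent.

What sits on the alkene? Its two reacting carbons, C2 and C4, are joined by a double bond. C2 is a methylene end with two hydrogens. C4 bears one hydrogen and the carbonyl carbon of a ketone, and the other substituent on that carbonyl carbon is a cyclopropyl ring. The carbonyl group and the cyclopropyl ring hold none of the bonds that change.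

Which end of one molecule meets which end of the other? Two bonds form. C5-C2 joins the carbon of the nitrile oxide to the methylene end of the alkene, and O1-C4 joins the oxygen to the carbon that bears the ketone.

What becomes of the bonds already there? C2-C4 drops to a single bond. C5-N7, a triple bond on the left of the arrow, is a double bond on the right.

How do the reacting atoms stand at the saddle point? There they form a ring of five atoms, and the ketone's carbonyl group is s-cis to the reacting C2-C4 double bond.

What is new in the product, `O=C(C1CC1)[C@H:4]1[CH2:2][CH:5]=[N:7][O:1]1`? The new bonds close a ring through O1, N7, C5, C2 and C4, with the ketone outside it on C4. C4 bears O1, C2, a hydrogen and the ketone, and it is a stereocentre, and the formal charges of N7 and O1 are gone.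

Counted from the separated molecules; in this class two molecules meet at the saddle point; all at B3LYP-D3(BJ)/def2-SVP, geometries and harmonic frequencies too, as ideal gases at 298.15 K and 1 atm each.

A Gibbs free energy of activation adds to the electronic barrier the changes in zero-point energy, thermal enthalpy and, times minus the temperature, entropy.

A correction of +12.3 kcal/mol leads from 5.4 kcal/mol in electronic energy to 17.7 kcal/mol in free energy.

By itself the entropy term is +11.8 kcal/mol: two molecules that moved freely are one unit at the saddle point, and that motion is now vibration.

Over 1,460 counted reactions of the class: a median of +13.2 kcal/mol, +11.6 kcal/mol to +14.5 kcal/mol for four in five; here it lies inside that range.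

Among these reactions a correction of +13.2 kcal/mol brought the electronic barrier to the one in free energy, within a margin of 1.6 kcal/mol, in at least four cases in five.

This reaction's own sum, 18.6 kcal/mol, misses the computed 17.7 kcal/mol by 0.9 kcal/mol: inside the margin.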